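`C[S:8]CC1OCCO1.C[CH:3](C)[Cl:1]`

Two bonds carry this step: S8-C3 has to form and C3-Cl1 has to break. Trust nothing beyond the drawing itself: `C[S:8]CC1OCCO1.C[CH:3](C)[Cl:1]>>C[S@@+:8](CC1OCCO1)[CH:3](C)C.[Cl-:1]`. As drawn, from left to right, this step is a bimolecular alkylation of a sulfide by an alkyl halide to a sulfonium salt.

On the left, S8 is a neutral sulfur with two carbon neighbours: a methyl group and a methylene group, and that methylene group is joined to a five-membered ring holding two oxygen atoms. C3 carries two methyl groups, one hydrogen and Cl1. On the right, S8 has three carbon neighbours and a formal positive charge, C3 being the new one, while Cl1 stands alone with a formal negative charge. C3 is the carbon that changes partner: it enters bonded to Cl1 and leaves bonded to S8. It keeps its two methyl groups and its hydrogen. The ring is drawn the same on both sides, and the methyl group and the methylene group stay on S8 in both drawings. Only three atoms, then, are named by the bonds that change: S8, C3 and Cl1.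

The route from left to right is a matter for the calculation. Energies are given in electronic energy at B3LYP-D3(BJ)/ma-def2-SVP (with p functions on hydrogen) in a conductor-like polarizable continuum model of acetonitrile, unless something else is named, and a barrier is counted from the complex of the two partners; the geometries were optimised in that medium too. The bond orders are of Wiberg's kind, in the IAO basis and the charges are IAO charges.

Where on the way does the transition state lie? The transition state lies at 47% of the stretch of the path in which the bonds change.

Now the three atoms themselves: does Cl1 still hold C3, and has S8 taken hold of it? 50% into the stretch of the path in which the bonds change, the electronic energy at B3LYP-D3(BJ)/ma-def2-SVP (with p functions on hydrogen) in a conductor-like polarizable continuum model of acetonitrile stands at 18.2 kcal/mol above the complex of the two partners; S8-C3 is 2.62 Å long (bond order 0.33), C3-Cl1 is 2.65 Å long (0.25).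

Lengths are one thing, but how high is the barrier? The calculation gives a barrier of 18.2 kcal/mol in electronic energy above the complex of the two partners at B3LYP-D3(BJ)/ma-def2-SVP (with p functions on hydrogen) in a conductor-like polarizable continuum model of acetonitrile. Beside it stands a barrier of 26.6 kcal/mol in electronic energy above the complex of the two partners at ωB97M-V/def2-TZVP//B3LYP-D3(BJ)/ma-def2-SVP (with p functions on hydrogen) in a conductor-like polarizable continuum model of acetonitrile.

The path runs in one stage. Within it, do S8-C3 and C3-Cl1 change together, or one after the other? Along the path S8-C3 lags behind C3-Cl1. Where does each of the two reach the midpoint of its change? C3-Cl1 is half changed at 34% of the stretch of the path in which the bonds change, and S8-C3 is half changed at 61% of that stretch. How far have the two changes come at the transition state, taken on average? Judged by how far the bond changes have come at the transition state, 50% on average (under 40% early, over 60% late), the transition state is central; the per cent of the stretch says where it lies on the way, which is another measure.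

What remains of C3-Cl1 at the close of the stretch, and what has become of S8-C3? 100% into the stretch of the path in which the bonds change, the electronic energy at B3LYP-D3(BJ)/ma-def2-SVP (with p functions on hydrogen) in a conductor-like polarizable continuum model of acetonitrile stands at 3.9 kcal/mol above the complex of the two partners; S8-C3 is 2.01 Å long (bond order 0.84), C3-Cl1 is 3.19 Å long (0.02).

At 100% of that stretch the path is not yet at its end: the energy there lies 7.2 kcal/mol above the minimum at the product end of the path. The calculation finds a reaction energy of -3.3 kcal/mol in electronic energy between the minima at the two ends of the path at B3LYP-D3(BJ)/ma-def2-SVP (with p functions on hydrogen) in a conductor-like polarizable continuum model of acetonitrile.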